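`CC(=O)[CH:2]=[N+:5]=[N-:1].C/[N:3]=[CH:4]/CC(F)F`

C2-C4 and N1-N3 are the two bonds that have to form in `CC(=O)[CH:2]=[N+:5]=[N-:1].C/[N:3]=[CH:4]/CC(F)F>>CC(=O)[C@H:2]1[N:5]=[N:1][N:3](C)[C@H:4]1CC(F)F`. As drawn, from left to right, this step is a 1,3-dipolar cycloaddition of a diazo compound to an imine.

Start with the diazo compound, the partner on the left. Its diazo carbon, C2, bears one hydrogen and an acetyl group, and it is double-bonded to N5. N5 carries the formal plus charge and is double-bonded in turn to the terminal nitrogen, N1, which carries the formal minus charge. The imine on the right is a neutral molecule. Its nitrogen, N3, bears a methyl group and is double-bonded to C4. C4 bears one hydrogen and a difluoroethyl group: a methylene carbon joined to a carbon with two fluorines and one hydrogen.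

The labels give the pairing. The diazo carbon C2 bonds to the imine carbon C4, and the terminal nitrogen N1 bonds to the imine nitrogen N3. C2-N5 drops to a single bond, and C4-N3 drops to a single bond. No atom leaves, and the acetyl carbonyl and both fluorines stay as they are.

The product has a new five-membered ring of two carbons and three nitrogens in a row, and it has no formal charges. C2 now bears the acetyl group, its hydrogen, N5 and C4, while N3 bears its methyl group, N1 and C4. C2 and C4 are both drawn as stereocentres.

Electronic energies in the gas phase, barriers from the separated molecules; both levels on geometries from B3LYP-D3(BJ)/def2-SVP. The barrier of this step: 29.3 kcal/mol at B3LYP/def2-SVP; 20.5 kcal/mol at B3LYP-D3(BJ)/def2-SVP; the move, -8.8 kcal/mol. Among the 54 steps of its class computed alike the median move is -8.5 kcal/mol; between -10.2 kcal/mol and -6.6 kcal/mol lie eight of ten: this step lies inside that span. The barrier at B3LYP/def2-SVP with the class's median added came within 1.9 kcal/mol of the barrier at B3LYP-D3(BJ)/def2-SVP in eight of ten or more of these steps: allow for as much on a next step of the class. For this step the sum is 20.8 kcal/mol and the barrier at B3LYP-D3(BJ)/def2-SVP 20.5 kcal/mol: 0.3 kcal/mol apart, within the allowance; without the median added the miss is 8.8 kcal/mol; this step is itself among the 54 steps counted.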